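Question: for the addition of `C=CC[N+](=C)[O-]` to `C=CC1CC1`, how does the computed barrier depend on the level of theory applied to the optimised geometries?

Answer. The structures as drawn come first. In `C=CC[N+:1](=[CH2:8])[O-:3]`, N1 carries a formal positive charge and an allyl group, is double-bonded to the unsubstituted methylene carbon C8, and is single-bonded to O3, which carries the formal negative charge. In `C1CC1[CH:2]=[CH2:4]`, the double bond C4-C2 joins a terminal methylene carbon, C4, to C2, which bears a cyclopropyl ring. The product `C=CC[N:1]1[CH2:8][CH2:4][C@H:2](C2CC2)[O:3]1` holds both partners in a new saturated ring. Two bonds form: C8-C4 forms between the two methylene carbons, and O3-C2 forms at the carbon next to the cyclopropyl ring. C8-N1 drops to a single bond, and C4-C2 drops to a single bond as well. The allyl group on N1 and the cyclopropyl ring on C2 stay as they are. At the saddle point the reacting atoms form a ring of five atoms, and its shape is exo.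

The saddle point and the minima on both sides were optimised at B3LYP-D3(BJ)/def2-SVP in the gas phase; every other level is a single point on those geometries. What does each change of level do to the barrier, and how high is the barrier at each level? On conventions, energies are given in electronic energy at B3LYP-D3(BJ)/def2-SVP in the gas phase, unless something else is named, and a barrier is counted from the separated molecules.

The shifts are taken one level after another. Set against B3LYP-D3(BJ)/def2-SVP, B3LYP-D3(BJ)/def2-TZVP//B3LYP-D3(BJ)/def2-SVP raises the barrier, counted from the separated molecules, by 4.5 kcal/mol, both in electronic energy in the gas phase. Set against B3LYP-D3(BJ)/def2-SVP, M06-2X/6-311+G(d,p)//B3LYP-D3(BJ)/def2-SVP raises the barrier, counted from the separated molecules, by 4.2 kcal/mol, both in electronic energy in the gas phase. Set against B3LYP-D3(BJ)/def2-SVP, PBE0-D3(BJ)/def2-SVP//B3LYP-D3(BJ)/def2-SVP lowers the barrier, counted from the separated molecules, by 1.2 kcal/mol, both in electronic energy in the gas phase. Set against B3LYP-D3(BJ)/def2-SVP, PBE0-D3(BJ)/def2-TZVP//B3LYP-D3(BJ)/def2-SVP raises the barrier, counted from the separated molecules, by 2.5 kcal/mol, both in electronic energy in the gas phase.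

Now the barriers themselves, in the same order of levels: on the geometries optimised at B3LYP-D3(BJ)/def2-SVP, the saddle point's and those of the minima on both sides, the barrier in electronic energy above the separated molecules in the gas phase comes to 6.4 kcal/mol at B3LYP-D3(BJ)/def2-SVP, 10.9 kcal/mol at B3LYP-D3(BJ)/def2-TZVP, 10.6 kcal/mol at M06-2X/6-311+G(d,p), 5.1 kcal/mol at PBE0-D3(BJ)/def2-SVP and 8.8 kcal/mol at PBE0-D3(BJ)/def2-TZVP.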